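Note to self: read the drawing before anything else. In `O=c1o[cH:8][cH:7][cH:4][cH:3]1` C3 sits right next to the ring carbonyl carbon, C8 is bonded to the ring oxygen, and C4 and C7 lie between them. In `C[C:5](Br)=[CH2:2]` C5 carries a methyl group and a bromine atom, while C2 is a bare methylene end. The whole step as drawn is `O=c1o[cH:8][cH:7][cH:4][cH:3]1.C[C:5](Br)=[CH2:2]>>C[C@@:5]1(Br)[C@H:8]2OC(=O)[C@H:3]([CH:4]=[CH:7]2)[CH2:2]1`.

As drawn, from left to right, this step is a Diels-Alder reaction of a 2-pyrone with an alkene.

Two bonds form, C3-C2 and C8-C5. C2-C5 drops to a single bond, and so do C3-C4 and C7-C8, while C4-C7 rises to a double bond. The carbonyl carbon and the ring oxygen end up as a bridge between C3 and C8. C5 keeps its methyl group and its bromine atom.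

The forecaster mistakenly reasoned that C3 would be the electron-poor end of the ring and that C8 would be the electron-rich end, though in this pyrone the reverse is true. It expected the open methylene end C2 to pair with C3 early. It thought that C8-C5 would lag because C5 would have to become a quaternary centre. C3-C2 should therefore change before C8-C5. The forecaster argued that the barrier would pay for losing the ring's conjugation and that the halogen would activate the alkene only weakly. The forecaster expected the transition state to sit midway along the path. It reasoned that both bonds would form through a single transition state and that the path would descend directly to the product.

Now along the path. Unless the sentence names something else, read every energy as electronic energy at B3LYP-D3(BJ)/def2-SVP in the gas phase and every barrier as measured from the complex of the two partners. By bond order is meant the Wiberg bond order in the IAO basis. The atoms to watch are C3, C2, C8 and C5. 25% into the stretch of the path in which the bonds change, the electronic energy at B3LYP-D3(BJ)/def2-SVP in the gas phase stands at 21.4 kcal/mol above the complex of the two partners; C3-C2 is 2.40 Å long (bond order 0.16), C8-C5 is 2.44 Å long (0.14).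

Where does the transition state lie? The transition state comes at 46% of the stretch of the path in which the bonds change. The blind forecast that the transition state would be central does not hold: early or late is judged here by the bond orders: on average the two forming bonds have come 39% of their way at the transition state (early under 40%, late over 60%), which makes it early; the place on the way, in per cent of the stretch, is a second measure.

Do C3-C2 and C8-C5 change together or one after the other? The blind forecast that C3-C2 would change before C8-C5 along the path does not hold: along the path C3-C2 and C8-C5 change together. C3-C2 is half changed at 53% of the stretch of the path in which the bonds change, and C8-C5 is half changed at 54% of that stretch.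

How high is the climb? The calculation gives a barrier of 29.1 kcal/mol above the complex of the two partners, in electronic energy at ωB97M-V/def2-TZVP//B3LYP-D3(BJ)/def2-SVP in the gas phase. The path's own figure is a barrier of 26.3 kcal/mol above the complex of the two partners, in electronic energy at B3LYP-D3(BJ)/def2-SVP in the gas phase. The blind forecast of 27.0 kcal/mol for the barrier in electronic energy above the complex of the two partners at B3LYP-D3(BJ)/def2-SVP in the gas phase was 0.7 kcal/mol too high, which counts as a hit.

The blind forecast that the path would run in one stage holds: the path runs in one stage.

Back to C3-C2 and C8-C5 on the way down. 97% into the stretch of the path in which the bonds change, the electronic energy at B3LYP-D3(BJ)/def2-SVP in the gas phase stands at 8.5 kcal/mol below the complex of the two partners; C3-C2 is 1.71 Å long (bond order 0.90), C8-C5 is 1.67 Å long (0.90).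

From the point at 97% of that stretch the energy has 9.4 kcal/mol yet to fall to the minimum at the product end of the path. The step has a reaction energy of -17.9 kcal/mol between the minima at the two ends of the path, in electronic energy at B3LYP-D3(BJ)/def2-SVP in the gas phase.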